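The lactone `O=[C:9]1[O:7][CH2:6][CH:4]=[CH:8][C@@H:3]1c1ccoc1` has six ring atoms: C3, C8, C4, C6, O7 and C9. C3 carries the furan ring and stands next to both the carbonyl carbon C9 and the alkene carbon C8. C6 is a methylene group, bonded to the ring oxygen O7 and to the alkene carbon C4. The alkene C8-C4 thus lies between the two ring atoms C3 and C6. Two bonds break in this step, C3-C9 and C6-O7. C9 leaves with O7 and the carbonyl oxygen as carbon dioxide, `O=[C:9]=[O:7]`. The carbons C3, C8, C4 and C6 remain as the chain of the diene `[CH2:6]=[CH:4]/[CH:8]=[CH:3]/c1ccoc1`, with the furan ring on C3. C3-C8 rises to a double bond, C4-C6 rises to a double bond, C8-C4 drops to a single bond, and O7-C9 rises to a double bond.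

The saddle point and the minima on both sides were optimised at B3LYP-D3(BJ)/def2-SVP; each other level is a single point on those geometries. How high is the barrier of this step, and how far does the number differ from level to level? Energies are given in electronic energy at B3LYP-D3(BJ)/def2-SVP in the gas phase, unless something else is named, and a barrier is counted from the reactant at its lowest located minimum. For a change of basis set alone, in electronic energy in the gas phase, the change from B3LYP-D3(BJ)/def2-SVP to B3LYP-D3(BJ)/def2-TZVP//B3LYP-D3(BJ)/def2-SVP lowers the barrier, counted from the reactant at its lowest located minimum, by 2.6 kcal/mol. Functional and basis set both differ in the remaining level, and in electronic energy in the gas phase, the change from B3LYP-D3(BJ)/def2-SVP to ωB97X-D/6-311+G(d,p)//B3LYP-D3(BJ)/def2-SVP raises the barrier, counted from the reactant at its lowest located minimum, by 4.6 kcal/mol. For this saddle point on the way to carbon dioxide and the diene, with the saddle point and the minima on both sides kept as optimised at B3LYP-D3(BJ)/def2-SVP, the barrier in electronic energy above the reactant at its lowest located minimum in the gas phase comes to 38.5 kcal/mol at B3LYP-D3(BJ)/def2-SVP, 35.9 kcal/mol at B3LYP-D3(BJ)/def2-TZVP and 43.2 kcal/mol at ωB97X-D/6-311+G(d,p).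

What happens to the energy of the whole step, from the lactone to the two separate products? On the optimised minima, the step has a reaction energy in electronic energy between the separate, relaxed molecules of the two sides at B3LYP-D3(BJ)/def2-SVP in the gas phase that comes to -5.4 kcal/mol. The single point with the new basis set returns a reaction energy in electronic energy between the separate, relaxed molecules of the two sides at B3LYP-D3(BJ)/def2-TZVP//B3LYP-D3(BJ)/def2-SVP in the gas phase that comes to -11.8 kcal/mol. The remaining single point returns a reaction energy in electronic energy between the separate, relaxed molecules of the two sides at ωB97X-D/6-311+G(d,p)//B3LYP-D3(BJ)/def2-SVP in the gas phase that comes to -5.4 kcal/mol.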